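Groups first, as drawn in `C/[N:4]=[C:3](\C)[O:9][C:7](=O)c1ccc(F)cc1>>C[N:4]([C:3](C)=[O:9])[C:7](=O)c1ccc(F)cc1`: C3 carries a methyl group, N4 carries a methyl group, and C7 carries a para-fluorophenyl ring and a doubly bonded oxygen that has no label. The step drawn here, read from left to right, is a Mumm rearrangement.

Start with the reactant. C3 is its centre, with a double bond to N4, a single bond to O9, and its methyl group. O9 bridges C3 and C7. C7 is the carbonyl carbon of a para-fluorobenzoyl group, and that group is attached to the rest of the molecule through O9. N4 has two neighbours as drawn, C3 and its methyl carbon, and has no bond to C7 in the reactant; C3 and O9 stand between N4 and C7 along the chain. Neither molecule carries a formal charge, and the two have the same atoms: they are isomers. The one ring drawn on either side is a six-membered benzene ring with fluorine para to its point of attachment, and no ring forms or opens between the drawn structures.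

Four bonds change. N4-C7 forms and O9-C7 breaks, which takes the para-fluorobenzoyl group from O9 to N4. C3-O9 rises to a double bond, and C3-N4 drops to a single bond. What is new in the product `C[N:4]([C:3](C)=[O:9])[C:7](=O)c1ccc(F)cc1`: N4 now bears three carbons, namely its methyl carbon, C3 and C7, and C3 is the carbonyl carbon of an acetyl group with O9 as its oxygen.

Gas phase, electronic energies, barriers from the reactant at its lowest located minimum; the geometries come from B3LYP-D3(BJ)/def2-SVP. -0.3 kcal/mol: by so much this step's barrier moves from B3LYP-D3(BJ)/def2-SVP, 21.5 kcal/mol, to B3LYP-D3(BJ)/def2-TZVP, 21.2 kcal/mol. The class's own record, 96 steps computed alike: a median move of -0.1 kcal/mol, eight of ten from -0.6 kcal/mol to +0.5 kcal/mol: this step lies inside that span. The class's median move, -0.1 kcal/mol, is small: what counts on a next step of this class computed alike is the allowance: the barrier at B3LYP-D3(BJ)/def2-SVP with the median added came within 0.6 kcal/mol of the barrier at B3LYP-D3(BJ)/def2-TZVP in eight of ten or more of these steps. On this step itself 21.5 kcal/mol with the median added gives 21.4 kcal/mol, 0.2 kcal/mol from the 21.2 kcal/mol at B3LYP-D3(BJ)/def2-TZVP: within that allowance; taken as it is, the barrier at B3LYP-D3(BJ)/def2-SVP misses that at B3LYP-D3(BJ)/def2-TZVP by 0.3 kcal/mol; this step is itself among the 96 steps counted.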